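Student: How high is the barrier when this ring loses carbon dioxide, and how far does that number differ from level to level?

Tutor: Let us begin with the drawing: `COC(=O)c1ccc([C:5]2=[C:2](Cl)[CH2:9][O:8][C:7](=O)[CH2:6]2)cc1>>COC(=O)c1ccc([C:5]([C:2](Cl)=[CH2:9])=[CH2:6])cc1.O=[C:7]=[O:8]`. The ring on the left has six atoms: C5, C2, C9, O8, C7 and C6. C5 carries a benzene ring with a methyl ester group in the para position, and C2 carries the chlorine. C9 and C6 are methylene groups, and C7 is the carbonyl carbon, bonded to O8. Two bonds break: C6-C7 and C9-O8. C6-C5 rises to a double bond, C2-C9 rises to a double bond and O8-C7 rises to a double bond, while C5-C2 drops to a single bond.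

As drawn, from left to right, this step is a retro-hetero-Diels-Alder loss of carbon dioxide from a 3,6-dihydro-2-pyranone to a diene.

The saddle point and the minima on both sides were optimised at B3LYP-D3(BJ)/def2-SVP, and each other level here is a single point on those geometries. Three questions are open. How high is the saddle point? What separates the two sides in energy? How far does each level shift the barrier?

The level is B3LYP-D3(BJ)/def2-SVP in the gas phase and the energies are given in electronic energy, unless something else is named; a barrier is counted from the reactant at its lowest located minimum. For the climb to the saddle point, the calculation finds a barrier in electronic energy above the reactant at its lowest located minimum at B3LYP-D3(BJ)/def2-SVP in the gas phase that comes to 39.7 kcal/mol. The two sides of the drawing are separated by a reaction energy of 3.0 kcal/mol in electronic energy between the separate, relaxed molecules of the two sides at B3LYP-D3(BJ)/def2-SVP in the gas phase.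

Now keep that functional and change the basis set. On those geometries, the new basis set yields a barrier in electronic energy above the reactant at its lowest located minimum at B3LYP-D3(BJ)/def2-TZVP//B3LYP-D3(BJ)/def2-SVP in the gas phase that comes to 37.0 kcal/mol. For the two sides, it has a reaction energy of -3.7 kcal/mol in electronic energy between the separate, relaxed molecules of the two sides at B3LYP-D3(BJ)/def2-TZVP//B3LYP-D3(BJ)/def2-SVP in the gas phase. As for the shift, going from B3LYP-D3(BJ)/def2-SVP to B3LYP-D3(BJ)/def2-TZVP//B3LYP-D3(BJ)/def2-SVP, in electronic energy in the gas phase, lowers the barrier, counted from the reactant at its lowest located minimum, by 2.7 kcal/mol.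

Next comes another functional, taken with two basis sets. The saddle point now carries a barrier in electronic energy above the reactant at its lowest located minimum at M06-2X/6-31G(d)//B3LYP-D3(BJ)/def2-SVP in the gas phase that comes to 49.0 kcal/mol. The two sides are separated by a reaction energy of 7.3 kcal/mol in electronic energy between the separate, relaxed molecules of the two sides at M06-2X/6-31G(d)//B3LYP-D3(BJ)/def2-SVP in the gas phase. In this case, going from B3LYP-D3(BJ)/def2-SVP to M06-2X/6-31G(d)//B3LYP-D3(BJ)/def2-SVP, in electronic energy in the gas phase, raises the barrier, counted from the reactant at its lowest located minimum, by 9.2 kcal/mol.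

With the second basis set, the same geometries carry a barrier in electronic energy above the reactant at its lowest located minimum at M06-2X/6-311+G(d,p)//B3LYP-D3(BJ)/def2-SVP in the gas phase that comes to 46.4 kcal/mol. Between the two sides stands a reaction energy of 1.2 kcal/mol in electronic energy between the separate, relaxed molecules of the two sides at M06-2X/6-311+G(d,p)//B3LYP-D3(BJ)/def2-SVP in the gas phase. Here, going from B3LYP-D3(BJ)/def2-SVP to M06-2X/6-311+G(d,p)//B3LYP-D3(BJ)/def2-SVP, in electronic energy in the gas phase, raises the barrier, counted from the reactant at its lowest located minimum, by 6.7 kcal/mol.

A third functional remains, again with two basis sets. On those geometries it yields a barrier in electronic energy above the reactant at its lowest located minimum at ωB97X-D/6-311+G(d,p)//B3LYP-D3(BJ)/def2-SVP in the gas phase that comes to 43.7 kcal/mol. The two sides are separated by a reaction energy of -0.1 kcal/mol in electronic energy between the separate, relaxed molecules of the two sides at ωB97X-D/6-311+G(d,p)//B3LYP-D3(BJ)/def2-SVP in the gas phase. For this pair, going from B3LYP-D3(BJ)/def2-SVP to ωB97X-D/6-311+G(d,p)//B3LYP-D3(BJ)/def2-SVP, in electronic energy in the gas phase, raises the barrier, counted from the reactant at its lowest located minimum, by 4.0 kcal/mol.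

With the other basis set, the same geometries give a barrier in electronic energy above the reactant at its lowest located minimum at ωB97X-D/def2-TZVP//B3LYP-D3(BJ)/def2-SVP in the gas phase that comes to 45.0 kcal/mol. The two sides now show a reaction energy of -0.3 kcal/mol in electronic energy between the separate, relaxed molecules of the two sides at ωB97X-D/def2-TZVP//B3LYP-D3(BJ)/def2-SVP in the gas phase. Finally, going from B3LYP-D3(BJ)/def2-SVP to ωB97X-D/def2-TZVP//B3LYP-D3(BJ)/def2-SVP, in electronic energy in the gas phase, raises the barrier, counted from the reactant at its lowest located minimum, by 5.3 kcal/mol.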